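The problem as it is set: for the step `C[C:3]1([CH2:2]N)C[N:6]1[CH:7]=[CH2:9]>>C/[C:3](C/[N:6]=[CH:7]/[CH3:9])=[CH:2]\N`, how high is the barrier, and how long are C9-H2, C2-H2 and C3-N6 at the transition state? On the convention of the answer, energies are given in electronic energy at B3LYP-D3/TZVP in the gas phase, unless something else is named, and a barrier is counted from the reactant as the data set optimised it on its own. The energies are the RGD1 data set's own, at B3LYP-D3/TZVP; the set assigned the saddle point to this reaction with a trained classifier and reports no path followed from it at a DFT level; bond orders and charges are ours, at B3LYP-D3(BJ)/def2-SVP on the data set's geometries.

The solution begins with the drawn structures. The reactant `[CH2:9]=[CH:7][N:6]1C[C:3]1(C)[CH2:2]N` holds a three-membered ring of one nitrogen and two carbons. The ring nitrogen N6 carries a vinyl group, C7 and C9. The ring carbon C3 carries a methyl group and the carbon C2, which bears an amino group and the hydrogen H2. In the product `[CH3:9]/[CH:7]=[N:6]/C/[C:3](C)=[CH:2]/N` the small ring is gone. Comparing the two drawings, C2-H2 breaks and C9-H2 forms, while C3-N6 breaks. Further, C3-C2 rises to a double bond, C7-N6 rises to a double bond, and C9-C7 drops to a single bond. The atoms H2, C2, C3, N6, C7 and C9 can therefore be counted round as a ring of six reacting atoms, and the question is what the one saddle point looks like and what it costs.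

The forecaster reasoned that opening the small ring while two new double bonds appear should place the product below the reactant. It reasoned that the amino group on C2 and the methyl group on C3 should help the change. The forecaster held that a hydrogen handed between two carbons, joined to the loss of a carbon-nitrogen single bond, would still be costly, and that the ring opening should keep the cost under that of a comparable step without a small ring. For the geometry, the forecaster expected the ring bond to be stretched a good deal and expected the new bond to hydrogen to remain long.

For the height, the calculation gives a barrier of 41.3 kcal/mol in electronic energy at B3LYP-D3/TZVP in the gas phase (above the reactant as the data set optimised it on its own). On the height, the blind forecast of 34.0 kcal/mol for the barrier in electronic energy at B3LYP-D3/TZVP in the gas phase (above the reactant as the data set optimised it on its own) came out 7.3 kcal/mol too low. For the balance of the two sides the calculation gives a reaction energy of -21.4 kcal/mol in electronic energy at B3LYP-D3/TZVP in the gas phase (between the molecules of the two sides, each as the data set optimised it on its own). For the way back the calculation gives a reverse barrier of 62.7 kcal/mol in electronic energy at B3LYP-D3/TZVP in the gas phase (above the product as the data set optimised it on its own).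

The next question is the geometry of the six-atom ring. The saddle point of the calculation shows 1.48 Å for C9-H2 and 1.40 Å for C2-H2 and 2.03 Å for C3-N6 at the transition state. For the hydrogen between its two carbons, C9-H2 at the transition state, 1.48 Å, is longer than C2-H2, 1.40 Å. On the new bond to hydrogen, the blind forecast of 1.45 Å for C9-H2 at the transition state came out 0.03 Å too short, which counts as a hit. On the ring bond, the forecast of 2.10 Å for C3-N6 came out 0.07 Å too long, which counts as a hit.

How far has each bond changed at this one picture? Here by bond order is meant the Wiberg bond order in the IAO basis, by charge the IAO charge, at B3LYP-D3(BJ)/def2-SVP on the data set's geometries. For the two bonds to hydrogen, C9-H2 stands at 44% of its change in bond order at the transition state, and C2-H2 stands at 50% of its change in bond order. For the ring bond, C3-N6 stands at 67% of its change in bond order. Over the set, on average the three forming and breaking bonds stand at 54% of their change in bond order, and the saddle point is central. The three bonds whose drawn multiplicity changes are described in the calculation by a bond order of 1.36 for C3-C2 at the transition state, a bond order of 1.52 for C7-N6 and a bond order of 1.38 for C9-C7. What kind of hydrogen sits between the carbons is a matter of charge: the calculation gives H2 with a charge of 0.15 e, beside C2 with a charge of -0.13 e and C9 with a charge of -0.35 e.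

The answer: a barrier of 41.3 kcal/mol in electronic energy at B3LYP-D3/TZVP in the gas phase (above the reactant as the data set optimised it on its own); C9-H2 at 1.48 Å and C2-H2 at 1.40 Å and C3-N6 at 2.03 Å at the transition state.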